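Let us put the step on the board: `c1c([c:9]c(N(C(=O)c2ccccc2)C[CH:7]=[CH2:3])c(c1)OCc1ccc(Cl)cc1)C(=O)NS(=O)(C)=O>>O=C(c1[c:9]2c(N(C[C@H:7]2[CH2:3])C(=O)c2ccccc2)c(OCc2ccc(Cl)cc2)cc1)NS(=O)(C)=O`.

We need one new bond, C7-C9, joining the radical carbon C9 of the benzene ring to the inner alkene carbon C7. No bond breaks in the drawing; C3-C7 becomes a single bond, and the unpaired electron appears on the terminal methylene carbon C3. The reaction is a five-membered ring closure by an aryl radical on an allyl group.

Now the neighbours. C9 stands between two ring carbons: one carries the nitrogen, the other carries the amide carbonyl whose nitrogen bears the methylsulfonyl group. The ring nitrogen substituent also holds a benzoyl group, and one methylene links that nitrogen to C7. A chlorobenzyl ether oxygen stands on the next ring carbon beyond the nitrogen.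

So we have our questions. How close are C7 and C9 in the transition state? How much has C3-C7 stretched there? How high does the barrier lie, and where does the step land?

For the alkene we have C3-C7 measuring 1.33 Å at the path's start. Across the gap between the two reacting carbons we find C7-C9 at 2.26 Å in the transition state, with C3-C7 measuring 1.36 Å in the transition structure beside it. For the closed ring we have a C7-C9 separation of 1.53 Å at the path's product end, with C3-C7 at 1.49 Å at the product end.

Turning to the energies, the scale is gas-phase free energy (298 K and 1 atm, Grimme's treatment of low modes), from the minimum on the reactant side. OrbMol v2 (a neural network potential) produced both energies and geometries. For this ring closure the calculation gives a barrier of 2.8 kcal/mol. The computed balance of the whole step is a reaction energy of -26.5 kcal/mol, from the first minimum to the last. The barrier comes from one initial conformer. The potential approximates ωB97M-V/def2-TZVPD.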